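`CO[C:8](C)=[C:5]=O.CC(F)=[C:7]=[O:1]`

One ketene carries a methoxy group and a methyl group on C8, and C8 is double-bonded to C5, the central carbon of that molecule, whose other double bond goes to an oxygen atom. In the other ketene the central carbon C7 is double-bonded to O1 and to a carbon that bears a fluorine atom and a methyl group. The reaction as drawn is `CO[C:8](C)=[C:5]=O.CC(F)=[C:7]=[O:1]>>CO[C@:8]1(C)[C:5](=O)[O:1]/[C:7]1=C(\C)F`. As drawn, from left to right, this step is a [2+2] cycloaddition of two ketenes to a 4-alkylidene beta-lactone (the diketene type).

Each ketene brings two reacting atoms: C8 and C5 from the one, C7 and O1 from the other. Two bonds form, C8-C7 and C5-O1. C8-C5 drops to a single bond, and C7-O1 drops to a single bond as well. No formal charge appears on any drawn species. The drawn product holds a four-membered ring of three carbon atoms and one oxygen atom. In that ring C8 still carries its methoxy and methyl groups, C5 keeps its oxygen as a ring carbonyl, and C7 stays double-bonded to the fluorine-bearing carbon outside the ring.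

The forecaster mistakenly reasoned that the lone pair of the methoxy oxygen would push electron density onto C8 (that lone pair pushes it toward the far carbon, C5, and C8 owes its nucleophilicity to the ketene oxygen). From that premise it expected C8 to act as a soft nucleophile. It expected C7 to be electrophilic from the outset, and it thought that the fluorine on the neighbouring carbon would make C7 more electrophilic still. The forecaster assumed that the displaced density would settle on O1. The forecaster pictured C8 reaching toward C7 and building that bond ahead of the other one. The forecaster inferred that C5 would become an electrophilic site as this bond grew. O1 should then swing onto C5 only after C8-C7 was made. The forecaster concluded that the two bond formations would be clearly separated along the path, so that the path would run in two stages under a single transition state. The forecaster argued that the good match of the two ketenes should keep the barrier down. It expected a central transition state.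

Three things can now be followed along the path: the energy, the distance across each forming bond and the order of each forming bond. As a convention, energies are given in electronic energy at B3LYP-D3(BJ)/def2-SVP in the gas phase, unless something else is named, and a barrier is counted from the complex of the two partners. Bond orders are Wiberg bond orders in the IAO basis and charges are IAO charges.

The two contacts to look at near the start of the stretch are C8-C7 and C5-O1. 1% into the stretch of the path in which the bonds change, the electronic energy at B3LYP-D3(BJ)/def2-SVP in the gas phase stands at 4.8 kcal/mol above the complex of the two partners; C8-C7 is 2.60 Å long (bond order 0.08), C5-O1 is 2.76 Å long (0.02).

Where does the transition state lie? The transition state lies at 31% of the stretch of the path in which the bonds change. At that point, 31% into the stretch of the path in which the bonds change, the electronic energy at B3LYP-D3(BJ)/def2-SVP in the gas phase stands at 9.7 kcal/mol above the complex of the two partners; C8-C7 is 2.05 Å long (bond order 0.34), C5-O1 is 2.44 Å long (0.10). C8-C7 is further along than C5-O1 at the transition state. On its position, the blind forecast that the transition state would be central does not hold: judged by how far the bond changes have come, the transition state is early.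

How high is the climb to this point? The calculation finds a barrier in electronic energy above the complex of the two partners at B3LYP-D3(BJ)/def2-SVP in the gas phase that comes to 9.7 kcal/mol. Beside it stands a barrier in electronic energy above the complex of the two partners at ωB97M-V/def2-TZVP//B3LYP-D3(BJ)/def2-SVP in the gas phase that comes to 11.3 kcal/mol. The blind forecast of 22.0 kcal/mol for the barrier in electronic energy above the complex of the two partners at B3LYP-D3(BJ)/def2-SVP in the gas phase lies 12.3 kcal/mol over the calculated value.

Do C8-C7 and C5-O1 change together or one after the other? C8-C7 reaches half of its change at 38% of the stretch of the path in which the bonds change, and C5-O1 reaches half of its change at 63% of that stretch. The blind forecast that C8-C7 would change before C5-O1 along the path holds: along the path C5-O1 lags behind C8-C7.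

Now the shape of the path. The forecast that the path would run in two stages does not hold: the path runs in one stage.

What remains to look at is the same pair of bonds close to the far side of the stretch. 98% into the stretch of the path in which the bonds change, the electronic energy at B3LYP-D3(BJ)/def2-SVP in the gas phase stands at 33.5 kcal/mol below the complex of the two partners; C8-C7 is 1.53 Å long (bond order 0.91), C5-O1 is 1.43 Å long (0.92). At 98% of that stretch the path is not yet at its end: the energy there lies 12.0 kcal/mol above the minimum at the product end of the path. The step comes with a reaction energy of -45.5 kcal/mol in electronic energy between the minima at the two ends of the path at B3LYP-D3(BJ)/def2-SVP in the gas phase.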